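`CCC[C:2]1=[CH:1][C@:11]2(C)[N:7]=[N:3][C@H:5]1[N:10]=[N:9]2`

The bonds you have to watch, as made or broken, are C11-N9 and C5-N10, and here is the step that holds them: `CCC[C:2]1=[CH:1][C@:11]2(C)[N:7]=[N:3][C@H:5]1[N:10]=[N:9]2>>CCC[c:2]1[cH:5][n:3][n:7][c:11](C)[cH:1]1.[N:10]#[N:9]`. The step drawn here, read from left to right, is a retro-Diels-Alder loss of dinitrogen from the bicyclic adduct of an azine and an alkyne. What do you have on the left? One molecule, a bicycle with two bridgehead carbons, C11 and C5, joined by three bridges of two atoms each: C1 and C2, N3 and N7, N9 and N10, with a double bond inside each bridge. C1 is bonded to C11 and C2 to C5; N7 is bonded to C11 and N3 to C5; N9 is bonded to C11 and N10 to C5. And on the right? Two molecules: dinitrogen, built from N9 and N10, and a pyridazine, the six-membered ring that C11 and C5 form with the other two bridges. What is gone, and what is new? C11-N9 and C5-N10 break, and no new bond joins two atoms that are unbonded on the left. N9-N10 rises to a triple bond. C11-N7, C11-C1, C5-N3 and C5-C2 gain double-bond character, and C1-C2 and N3-N7 give up part of theirs. What sits at these atoms? C11 carries a methyl group, C2 a propyl group, and C1 and C5 one hydrogen each. Each reaction energy is taken between the separate, relaxed molecules of the two sides; the geometries come from B3LYP-D3(BJ)/def2-SVP and stay the same at both levels; all energies are electronic energies in the gas phase. The reaction energy of this step is -64.1 kcal/mol at B3LYP/def2-SVP, -58.7 kcal/mol at B3LYP-D3(BJ)/def2-SVP: the reaction energy shifts by +5.4 kcal/mol. In this class, with 54 steps counted, the same change of level shifts the reaction energy by +5.2 kcal/mol in the median, by +5.0 kcal/mol to +5.4 kcal/mol in eight of ten; this step, one of those counted, lies at the upper end of that span. On a further step of the class, the estimate of the reaction energy at B3LYP-D3(BJ)/def2-SVP is the value at B3LYP/def2-SVP plus 5.2 kcal/mol, with a margin of 0.2 kcal/mol (how far that span reaches from its median); that margin is on the change of level alone. For this step the rule yields -64.1 kcal/mol plus 5.2 kcal/mol, that is -58.9 kcal/mol, against -58.7 kcal/mol at B3LYP-D3(BJ)/def2-SVP; the two values lie 0.2 kcal/mol apart, inside the margin; taken over unchanged, the value at B3LYP/def2-SVP would lie 5.4 kcal/mol from the one at B3LYP-D3(BJ)/def2-SVP.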